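`C[S@@:3](=[O:4])[C@H:7]1CC[CH2:1]1>>C[S:3][OH:4].C1C[CH:1]=[CH:7]1`

`C[S@:3](=[O:4])[CH2:7][CH2:1]C(F)(F)F>>C[S:3][OH:4].FC(F)(F)[CH:1]=[CH2:7]`

Each of the two reactions drawn here, read from left to right, is a sulfoxide syn elimination.

The single change between the two structures is the group on S3: the cyclobutyl member carries a four-membered carbon ring there, the 3,3,3-trifluoropropyl member an open three-carbon chain that ends in a trifluoromethyl group. In each reactant S3 also bears a methyl group and O4. In both reactions H1-O4 forms, H1-C1 breaks, C7-S3 breaks, S3-O4 drops to a single bond, and C1-C7 rises to a double bond. The changed group thus contains the reacting carbons themselves. In the cyclobutyl member C7 is the ring carbon joined to S3 and C1 is its ring neighbour, with the two remaining ring carbons closing the ring. In the 3,3,3-trifluoropropyl member C7 is a methylene carbon, and the trifluoromethyl group stands directly on C1, the atom that gives up H1. Both reactions give methanesulfenic acid, in which S3 keeps its methyl group and O4 carries the former H1. The alkene is cyclobutene from the cyclobutyl member and 3,3,3-trifluoropropene from the 3,3,3-trifluoropropyl member.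

No structure is optimised anew in the solvent model: the geometries are the gas-phase ones; all barriers here are electronic energies from one level, B3LYP-D3(BJ)/def2-SVP; gaps of 1.0 kcal/mol or less are left uncalled; both members' barriers are counted from the reactant at its lowest located minimum. In the gas phase one finds a barrier of 27.5 kcal/mol for the cyclobutyl member and of 22.9 kcal/mol for the 3,3,3-trifluoropropyl member, a gap of 4.6 kcal/mol with the 3,3,3-trifluoropropyl member as the lower. The cyclobutyl member comes to a barrier of 29.0 kcal/mol in a conductor-like polarizable continuum model of toluene, the 3,3,3-trifluoropropyl member to one of 24.1 kcal/mol; between the two lies a gap of 4.9 kcal/mol, the 3,3,3-trifluoropropyl member being the lower. Going from the gas phase to the conductor-like model of toluene, the barrier of the cyclobutyl member moves by +1.5 kcal/mol, that of the 3,3,3-trifluoropropyl member by +1.2 kcal/mol; with its sign, as the 3,3,3-trifluoropropyl member's barrier less the cyclobutyl member's, the gap reads -4.6 kcal/mol and then -4.9 kcal/mol: a move of 0.3 kcal/mol. With 74 pairs of 69 reactions of this class counted, the sizes of the moves have these medians: 1.0 kcal/mol for a barrier, 0.3 kcal/mol for a gap; for eight of ten gaps the move is 0.8 kcal/mol or less; of the 59 pairs whose gap is called in the gas phase, the order in the conductor-like model of toluene is the same in 54, the reverse in none and too close to call in 5; this pair is among those counted. With a further pair of the class in view, the gap in the gas phase stands for the gap in the conductor-like model of toluene, give or take 0.8 kcal/mol in eight cases of ten; the barriers themselves move at least twice as far: 1.0 kcal/mol in the median against 0.3 kcal/mol; none of these numbers says how accurate the continuum model is. The gap of this pair moves by 0.3 kcal/mol, which lies within the 0.8 kcal/mol that covers eight cases of ten; the order of the two holds, with the 3,3,3-trifluoropropyl member the lower in the gas phase as in the conductor-like model of toluene.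

How often such an estimate holds was counted on some computed cases of the class; for further cases it may hold less often.

A basis as small as def2-SVP describes oxidised sulfur poorly. The gas-phase barriers are better taken from ωB97M-V/def2-TZVP, which on the same geometries gives 39.8 kcal/mol for the cyclobutyl member and 33.9 kcal/mol for the 3,3,3-trifluoropropyl member.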